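How high is the barrier for `C/[N+:4]([CH2-:2])=[CH:3]/c1ccc(F)cc1.FC(F)(F)[C:9]#[CH:5]>>C[N:4]1[CH2:2][C:9](C(F)(F)F)=[CH:5][C@@H:3]1c1ccc(F)cc1`, and what does its transition state look like?

The forecaster thought at once that C2, N4 and C3 would form an electron-rich unit and that the trifluoromethyl group would pull density out of the triple bond. The forecaster reasoned that the frontier orbital gap would be small and that the barrier would be low. It also expected a free-energy penalty for tightening the two molecules as they approach each other. Next come the two new bonds, which the forecaster expected to form unevenly. The forecaster reasoned that C5 would be the more electrophilic end of the triple bond and that it would pair with the aryl-bearing C3. C3-C5 was expected to be the more advanced bond. C9 was thought to be shielded by its trifluoromethyl group and to be the less electrophilic end, so C2-C9 should stay the longer of the two. The forecaster expected a strongly exergonic ring closure as well. With a low barrier and both forming bonds still long, the transition state should sit early on the path, close to the complex of the two molecules.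

Now to the calculation. The step drawn here, read from left to right, is a 1,3-dipolar cycloaddition of an azomethine ylide to an alkyne. Partner A is `[CH2-:2]/[N+:4](C)=[CH:3]\c1ccc(F)cc1`, which bears C2, C3 and N4, and partner B is `[CH:5]#[C:9]C(F)(F)F`, which bears C5 and C9. Let us read the drawing with care. C2 is the methylene end of partner A, C3 carries the fluorophenyl ring and a hydrogen, and N4 carries the methyl group. In partner B, C9 bears the trifluoromethyl group and C5 bears a hydrogen. As drawn, C3-C5 and C2-C9 form, C3-N4 drops to a single bond, and the triple bond C5-C9 becomes a double bond. The product is a five-membered ring holding N4, C2, C9, C5 and C3.

The saddle point that joins the two ends of the path has a single imaginary frequency of 200i cm-1. Along the path the bonds change in one stage. Before any energy, the convention: unless something else is named, an energy here is a free energy (harmonic, 1 M) at ωB97M-V/def2-TZVP on geometries from B3LYP-D3(BJ)/def2-SVP in the gas phase and a barrier is counted from the complex of the two partners.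

Now the climb itself. On the geometries optimised at B3LYP-D3(BJ)/def2-SVP, the saddle point's and those of the minima on both sides, the barrier in free energy (harmonic, 1 M) above the complex of the two partners in the gas phase comes to 3.3 kcal/mol at B3LYP-D3(BJ)/def2-SVP, 2.3 kcal/mol at PBE0-D3(BJ)/def2-TZVP, 3.8 kcal/mol at ωB97X-D/6-311+G(d,p), 3.9 kcal/mol at ωB97X-D/def2-SVP and 3.2 kcal/mol at ωB97M-V/def2-TZVP. The blind forecast of 12.0 kcal/mol for the barrier in free energy (harmonic, 1 M) above the complex of the two partners at ωB97M-V/def2-TZVP//B3LYP-D3(BJ)/def2-SVP in the gas phase lies 8.8 kcal/mol over the calculated value. Beyond the saddle point lies a reaction energy of -81.6 kcal/mol in free energy (harmonic, 1 M) between the minima at the two ends of the path at ωB97M-V/def2-TZVP//B3LYP-D3(BJ)/def2-SVP in the gas phase.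

What does it take to bring the two partners into the shape of the saddle point? The electronic distortion energy of partner A at B3LYP-D3(BJ)/def2-SVP in the gas phase, 3.7 kcal/mol, and that of partner B, 4.7 kcal/mol, are about the same. The same geometry carries an electronic interaction energy of -15.4 kcal/mol between the two distorted partners at the transition state at B3LYP-D3(BJ)/def2-SVP in the gas phase.

Now for the forming bonds in that structure. The optimised saddle point has C3-C5 measuring 2.59 Å at the transition state, and the forecast of 2.25 Å for C3-C5 is 0.34 Å shorter than the calculated value. The second new bond appears with C2-C9 measuring 2.51 Å. The forecast of 2.50 Å for C2-C9 is 0.01 Å shorter than the calculated value and counts as a hit. The guess that C2-C9 would stay the longer of the two does not hold, however: C3-C5 is slightly longer at the transition state. The path ends with C3-C5 measuring 1.51 Å at the product end of the path and C2-C9 measuring 1.51 Å.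

The remaining question is the look of the transition state. By bond order is meant the Wiberg bond order in the IAO basis, by charge the IAO charge, at B3LYP-D3(BJ)/def2-SVP. The two new bonds carry a bond order of 0.16 for C3-C5 at the transition state and a bond order of 0.17 for C2-C9. C3-C5 has made 14% of its change in bond order, and C2-C9 has made 15% of its change in bond order. On average the two forming bonds stand at 14% of their change in bond order, with a synchronicity of 0.96 at the transition state. C2-C9 and C3-C5 are about equally far along at the transition state. On its place along the path, the blind forecast that the transition state would be early holds: the transition state is early.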